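Which groups sit on or next to the reacting atoms? In the reaction as drawn, `CCC[C:5]1=[C:3](C(F)(F)F)[CH2:4][N:8]=[N:1][CH2:9]1>>CCC[C:5]([C:3](C(F)(F)F)=[CH2:4])=[CH2:9].[N:8]#[N:1]`, a propyl chain sits on C5 and a trifluoromethyl group sits on C3. These two carbons share the double bond between carbons in the reactant. C4 and C9 are methylene carbons, each with two hydrogens and no other group. C4 is joined to C3 and C9 is joined to C5, so the trifluoromethyl group stands next to C4 and the propyl chain stands next to C9. N1 and N8 carry no substituent. They are joined to each other by a double bond, and each has one methylene carbon as its other neighbour: N8 has C4, and N1 has C9.

What are the molecules at the two ends? The reactant `CCC[C:5]1=[C:3](C(F)(F)F)[CH2:4][N:8]=[N:1][CH2:9]1` is a ring of six atoms, four carbons and two nitrogens. On the other side stand two molecules: the open-chain `[CH2:9]=[C:5](CCC)[C:3](=[CH2:4])C(F)(F)F` and dinitrogen, `N#N`. In the open chain, the four carbons C4, C3, C5 and C9 run in a line, with a methylene end at each terminus.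

The step drawn here, read from left to right, is a retro-Diels-Alder loss of dinitrogen from a 3,6-dihydropyridazine to a diene.

Which bonds change? Two bonds break, C4-N8 and C9-N1, and these are the only links between the nitrogen pair and the carbon chain. The drawn change forms no bond between atoms that were apart. The remaining changes are changes of order. C4-C3 rises to a double bond. C5-C9 rises to a double bond. C3-C5 drops to a single bond. N1-N8 rises to a triple bond.

What stays as it was? The propyl chain keeps its place on C5, and the trifluoromethyl group keeps its place on C3. Neither of these attachments stands among the bonds that change.

Are the two breaking bonds alike as drawn? They differ in their surroundings. C4-N8 belongs to the methylene carbon next to the carbon with the trifluoromethyl group. C9-N1 belongs to the methylene carbon next to the carbon with the propyl chain.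

Counted from the minimum at the reactant end of the path, the energies are electronic, at B3LYP-D3(BJ)/def2-SVP in the gas phase; how far a bond has come is measured by the share made of its change in Wiberg bond order from end to end of the path. 10.5 kcal/mol up to the saddle point, -30.9 kcal/mol from end to end of the path. The saddle point has C4-N8 at 1.79 Å (bond order 0.60) and C9-N1 at 1.89 Å (bond order 0.55).

There the two breaking bonds have come 40% of their way on the mean; in its class, 274 steps computed alike, the median is 38% and eight of ten lie between 35% and 41%: this step lies at the upper edge of that span, within a point of its end. These steps split at their median reaction energy, -31.5 kcal/mol: the more downhill half has its saddle points at a median of 38%, the other half at 39%: within a point of each other: in this class the two halves do not part; this step is of the less downhill half. Its class beside two others computed alike, in the order of their median reaction energies; each gives that median and the median of how far the bonds have come at the saddle points: this step's own class, 274 steps: -31.5 kcal/mol, 38%; 251 steps of the kind a [2+2] cycloaddition of two ketenes to a 4-alkylidene beta-lactone (the diketene type): -30.8 kcal/mol, 33%; 210 steps of the kind an electrocyclic ring opening of a cyclobutene: -9.5 kcal/mol, 45%. In this step's class the bonds have come within 3 points of the class's median in eight of ten or more of the steps: so much to allow for on a next step of the class. On the same geometries the more reliable ωB97M-V/def2-TZVP gives this step a reaction energy of -36.0 kcal/mol. At ωB97M-V/def2-TZVP the median reaction energy for this step's class would be about -36 kcal/mol in place of -31.5 kcal/mol.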